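Which bonds have to be made and broken in `C[C:5](C)=[O+:8][O-:1].CCCCC[SH:2]>>CCCCC[S:2][C:5](C)(C)[O:8][OH:1]`? C5-S2 and O1-H2 are new on the product side, and S2-H2 is gone. C5-O8, drawn as a double bond on the left, drops to a single bond on the right.

As drawn, from left to right, this step is an addition of the S-H bond of a single thiol molecule across a carbonyl oxide, computed in the gas phase.

What is each molecule on the left? The carbonyl oxide is `C[C:5](C)=[O+:8][O-:1]`. Its carbon C5 carries two methyl groups. Its oxygen O8 bears the formal positive charge, and the terminal oxygen O1 bears the formal negative charge. The thiol is `CCCCC[SH:2]`, an unbranched pentyl chain that ends in S2, and S2 carries H2.

What stands on the right? One neutral molecule, `CCCCC[S:2][C:5](C)(C)[O:8][OH:1]`, a hydroperoxide in which O1 ends the chain of atoms running from C5 through O8 and carries the former H2. The drawing has no formal charge on O8 or O1 on this side.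

How does each reacting atom look in the product? C5 has three neighbours on the left and four on the right, with S2 as the new one, and every bond at C5 is single. S2 joins the pentyl chain to C5, a bond to carbon in the place of its bond to hydrogen.

Energies, geometries and harmonic frequencies alike come from B3LYP-D3(BJ)/def2-SVP, gas phase; in this class two molecules become one; both reaction energies are differences between the separate, relaxed molecules of the two sides, product side less reactant side; each species counts as an ideal gas at 1 atm, 298.15 K; what is called the entropy term is minus the temperature times the change of entropy: plus where entropy is lost, minus where it is gained. This step's reaction energy: -41.9 kcal/mol in electronic energy, -24.2 kcal/mol in free energy; the correction is +17.7 kcal/mol. One molecule is left where two moved and turned freely, their lost motion now vibration: the entropy term alone comes to +13.8 kcal/mol; the rest of the correction, +3.9 kcal/mol, is zero-point energy and thermal enthalpy.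

Class aside, over 30,148 computed steps in which two molecules become one, none larger than 28 non-hydrogen atoms, the corrections have their median at +18.1 kcal/mol; +16.0 kcal/mol to +19.8 kcal/mol holds four in five; so the rule by the count of molecules reads, for a step of no known class: its electronic reaction energy plus 18.1 kcal/mol, with 2.1 kcal/mol as the margin. That margin comes from the classes counted, most of them cycloadditions, and does not hold for every class: many steps that join two molecules add only about 15 kcal/mol.

+17.8 kcal/mol is the median correction of 92 counted steps of this one class; four in five of them lie from +17.0 kcal/mol to +19.1 kcal/mol; this step lies inside that range. The class's rule gives a further step's reaction energy in free energy as its electronic reaction energy plus 17.8 kcal/mol, and its margin is 1.3 kcal/mol (that range's widest reach from the median: at least four in five of the counted corrections are inside that margin); neither margin says how accurate a reaction energy is at this level: each measures the spread of the correction.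

The rule by the count of molecules, worked on this step, gives -23.8 kcal/mol where the calculation has -24.2 kcal/mol: 0.4 kcal/mol apart, inside that rule's margin of 2.1 kcal/mol. The class's rule on this step: -41.9 kcal/mol plus 17.8 kcal/mol gives -24.1 kcal/mol, which lies 0.1 kcal/mol from the computed -24.2 kcal/mol, inside the class's margin of 1.3 kcal/mol; the nearer estimate is the class's.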